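What the forecaster could see: the structures, the bonds that change, the level and the medium. What it could not see: any number from the calculation. So these notes start where it started, with the drawing. The step as drawn: `CO[C:4]1=[CH:2][C@H:5](Oc2ccccc2)[C:6]1=O>>CO[C:4](/[CH:2]=[CH:5]/Oc1ccccc1)=[C:6]=O`.

The step drawn here, read from left to right, is an electrocyclic ring opening of a cyclobutenone to a vinylketene.

Reading the drawing. The reactant is a four-membered ring with a carbonyl group, a methoxy group on the ring double bond and a phenoxy group on the one saturated ring carbon. Ring atoms in order: C4, C2, C5, C6, back to C4. C6 is the carbonyl carbon, C4 carries the methoxy group, C2 carries one hydrogen, and C5 carries the phenoxy group and one hydrogen. C6-C5 breaks, which opens the ring. C2-C5 rises to a double bond and C4-C2 drops to a single bond. C6-C4 rises to a double bond, so C4, C6 and the oxygen on C6 end up as the ketene unit, with the methoxy group still on C4. C5, with its phenoxy group, ends the vinyl arm.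

Now the forecast. The forecaster reasoned that the phenoxy group on C5 would turn outward as the ring opens. It argued that this turn would lower the barrier against an unsubstituted cyclobutenone, since the oxygen lone pair could reach the breaking bond. It thought the oxygen on C4 should trim the barrier further. The forecaster expected the opening to release a lot of energy. It reasoned that such a release would put the transition state early. In an early transition state C6-C5 should be stretched only modestly, and the ketene should not yet be linear.

Things to check next: the height of the climb, the stretch of C6-C5 and the place of the saddle point on the path.

The level is ωB97M-V/def2-TZVP//B3LYP-D3(BJ)/def2-SVP in the gas phase and the energies are given in electronic energy, unless something else is named; a barrier is counted from the minimum at the reactant end of the path. The calculation finds a barrier in electronic energy above the minimum at the reactant end of the path at ωB97M-V/def2-TZVP//B3LYP-D3(BJ)/def2-SVP in the gas phase that comes to 29.5 kcal/mol. The blind forecast of 23.0 kcal/mol for the barrier in electronic energy above the minimum at the reactant end of the path at ωB97M-V/def2-TZVP//B3LYP-D3(BJ)/def2-SVP in the gas phase was 6.5 kcal/mol too low. The path runs in one stage. For the whole step, the computed result is a reaction energy of 12.8 kcal/mol in electronic energy between the minima at the two ends of the path at ωB97M-V/def2-TZVP//B3LYP-D3(BJ)/def2-SVP in the gas phase. The forecast that the opening would release a lot of energy does not hold at this level: the step is uphill.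

Next, the bond that breaks. The optimised structures have a C6-C5 distance of 1.57 Å at the reactant end of the path and a C6-C5 distance of 2.20 Å at the transition state. The forecast of 2.05 Å for C6-C5 was 0.15 Å too short, which counts as a hit.

A second kind of measure comes in here. The bond orders are of Wiberg's kind, in the IAO basis and the charges are IAO charges, at B3LYP-D3(BJ)/def2-SVP. The two carbons of the breaking bond are worth a look beside their reactant values. The charges start with a charge of 0.32 e on C6 at the reactant end of the path and a charge of 0.28 e on C6 at the transition state. For the other carbon there is a charge of 0.05 e on C5 at the reactant end of the path and a charge of 0.01 e on C5 at the transition state.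

Then the bonds themselves. The bond that breaks shows C6-C5 with a bond order of 0.36, and C6-C5 has made 63% of its change in bond order. The saddle point has C6-C4 with a bond order of 1.29, C2-C5 with a bond order of 1.34 and C4-C2 with a bond order of 1.35. On where this saddle point sits along the path, the blind forecast that the transition state would be early does not hold: the transition state is late.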